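What barrier and what transition state belong to the step `COC(=O)[N:3]=[N+:8]=[N-:6].CC[C:1]#[C:7]C>>CC[c:1]1[n:3](C(=O)OC)[n:8][n:6][c:7]1C`? At first sight of the structures the forecaster reasoned that neither end of the alkyne would be strongly polarised. C1 carries an ethyl group and C7 a methyl group, and the two carbons are joined by the triple bond. The azide chain runs N3, N8, N6, with the ester group on N3 and N6 at the free end. N3 must bond to C1 and N6 to C7, so a ring closes that holds N3, N8, N6, C7 and C1.

As drawn, from left to right, this step is a 1,3-dipolar cycloaddition of an azide to an alkyne. Partner A is `COC(=O)[N:3]=[N+:8]=[N-:6]`, which bears N3, N6 and N8, and partner B is `C[C:7]#[C:1]CC`, which bears C1 and C7.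

The forecaster thought that frontier-orbital overlap would govern the step rather than charge. It reasoned that the ester group would make the azide a better acceptor. It reasoned too that the alkyl-substituted alkyne would be a poor donor and that the electronic match would be only moderate. The forecaster mistakenly judged that the freedom of motion already lost in the complex would keep the free-energy barrier from being lower, though that loss is not paid again in a barrier measured from the complex. From these points the forecaster inferred a figure for the barrier.

For the geometry the forecaster reasoned that the ester group would make N3 less nucleophilic. N6-C7 should then be the shorter forming bond at the transition state, and N3-C1 should be the longer one. The ethyl group on C1 was thought to reinforce that difference. The forecaster pictured a transition state resembling the separated partners and expected it to lie early on the path.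

Now to the answer. The calculation locates a saddle point with a single imaginary frequency of 333i cm-1. Of the stretching of the two forming bonds in the imaginary mode, N3-C1 makes up 23%, and of the stretching of the two forming bonds in the imaginary mode, N6-C7 makes up 77%. The path has a single stage.

How high is the climb? Here the level is B3LYP-D3(BJ)/def2-TZVP//B3LYP-D3(BJ)/def2-SVP in the gas phase, energies are told in free energy (harmonic, 1 atm) and a barrier is measured from the complex of the two partners, save where something else is named. The calculation gives a barrier of 14.4 kcal/mol at B3LYP-D3(BJ)/def2-SVP in the gas phase, in electronic energy, above the separated molecules. The 22.2 kcal/mol of electronic energy to distort partner A, the 8.8 kcal/mol of electronic energy to distort partner B and the electronic interaction energy of -16.6 kcal/mol between them add up to the barrier of 14.4 kcal/mol in electronic energy above the separated molecules at B3LYP-D3(BJ)/def2-SVP in the gas phase. For the step as the question poses it, the answer is a barrier of 24.2 kcal/mol at B3LYP-D3(BJ)/def2-TZVP//B3LYP-D3(BJ)/def2-SVP in the gas phase, in free energy (harmonic, 1 atm), above the complex of the two partners. The blind forecast of 27.0 kcal/mol for the barrier in free energy (harmonic, 1 atm) above the complex of the two partners at B3LYP-D3(BJ)/def2-TZVP//B3LYP-D3(BJ)/def2-SVP in the gas phase lies 2.8 kcal/mol over the calculated value. The step as a whole comes with a reaction energy of -44.4 kcal/mol at B3LYP-D3(BJ)/def2-TZVP//B3LYP-D3(BJ)/def2-SVP in the gas phase, in free energy (harmonic, 1 atm), between the minima at the two ends of the path.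

How long are the forming bonds at the saddle point? The optimised structure has an N3-C1 distance of 2.27 Å at the transition state. The forecast of 2.30 Å for N3-C1 is 0.03 Å longer than the calculated value and counts as a hit. The other forming bond comes in with an N6-C7 distance of 2.14 Å. The forecast of 2.18 Å for N6-C7 is 0.04 Å longer than the calculated value and counts as a hit. For comparison, the finished ring shows an N3-C1 distance of 1.39 Å at the product end of the path and an N6-C7 distance of 1.38 Å.

How far have the bonds come at the saddle point? The charges are IAO charges and the bond orders are of Wiberg's kind, in the IAO basis, at B3LYP-D3(BJ)/def2-SVP. The forming bonds appear as N3-C1 with a bond order of 0.23 at the transition state and N6-C7 with a bond order of 0.31. Inside the two partners the same structure has N8-N6 with a bond order of 2.16 and C1-C7 with a bond order of 2.46. Measured against the ring, N3-C1 has covered 19% of the way to its product bond order, and N6-C7 has covered 24% of the way to its product bond order. On average the two forming bonds stand at 22% of their change in bond order. On the position of the saddle point along the path, the blind forecast that the transition state would be early holds: the transition state is early.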